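How high is the barrier of this step, and how far does that number depend on the level of theory?

Start with the bonds that have to be made and broken, and read them off the reaction as drawn: `O=[N+]([O-])c1cccc([C:7]([CH2:4][O:1][CH:2]=[CH2:3])=[CH2:8])c1>>O=[N+]([O-])c1cccc([C:7](=[CH2:4])[CH2:8][CH2:3][CH:2]=[O:1])c1`. C3-C8 forms and O1-C4 breaks. C3 is the methylene end of the vinyl group, C8 is the methylene end of the alkene on C7, and O1 links C2 to C4. With those two changes in place, C2-O1 rises to a double bond and C3-C2 drops to a single bond, while C4-C7 rises to a double bond and C7-C8 drops to a single bond. The step drawn here, read from left to right, is a Claisen-type [3,3]-sigmatropic rearrangement of an allyl vinyl or allyl aryl ether, sulfide or amine. At the saddle point the reacting atoms form a ring of six atoms, in a chair.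

The saddle point and the minima on both sides were optimised at B3LYP-D3(BJ)/def2-SVP, in the gas phase; every other level is a single point on those structures. So two questions are open. What barrier does each level give, and which way and by how much does each differ from the geometry's own level?

Throughout, energies are given in electronic energy at B3LYP-D3(BJ)/def2-SVP in the gas phase and a barrier is counted from the reactant at its lowest located minimum, unless something else is named. To reach the saddle point, the reactant faces a 25.9 kcal/mol barrier above the reactant at its lowest located minimum, in electronic energy at B3LYP-D3(BJ)/def2-SVP in the gas phase. Changing the basis set alone gives a 24.0 kcal/mol barrier above the reactant at its lowest located minimum, in electronic energy at B3LYP-D3(BJ)/6-31G(d)//B3LYP-D3(BJ)/def2-SVP in the gas phase. Next comes the second functional, on the basis set of the geometry's level, with a 28.0 kcal/mol barrier above the reactant at its lowest located minimum, in electronic energy at PBE0-D3(BJ)/def2-SVP//B3LYP-D3(BJ)/def2-SVP in the gas phase. That same functional on the remaining basis set gives a 26.9 kcal/mol barrier above the reactant at its lowest located minimum, in electronic energy at PBE0-D3(BJ)/def2-TZVP//B3LYP-D3(BJ)/def2-SVP in the gas phase.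

Now the two ends of the step, in the same order of levels. The product lies at a -17.4 kcal/mol reaction energy between the reactant and the product, each at its lowest located minimum, in electronic energy at B3LYP-D3(BJ)/def2-SVP in the gas phase. The change of basis set brings a -18.2 kcal/mol reaction energy between the reactant and the product, each at its lowest located minimum, in electronic energy at B3LYP-D3(BJ)/6-31G(d)//B3LYP-D3(BJ)/def2-SVP in the gas phase. For the second functional there is a -19.0 kcal/mol reaction energy between the reactant and the product, each at its lowest located minimum, in electronic energy at PBE0-D3(BJ)/def2-SVP//B3LYP-D3(BJ)/def2-SVP in the gas phase. On the remaining basis set the calculation arrives at a -18.2 kcal/mol reaction energy between the reactant and the product, each at its lowest located minimum, in electronic energy at PBE0-D3(BJ)/def2-TZVP//B3LYP-D3(BJ)/def2-SVP in the gas phase.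

That leaves the second question, taken in the same order. For the basis set, going from B3LYP-D3(BJ)/def2-SVP to B3LYP-D3(BJ)/6-31G(d)//B3LYP-D3(BJ)/def2-SVP, in electronic energy in the gas phase, lowers the barrier, counted from the reactant at its lowest located minimum, by 1.9 kcal/mol. For the second functional, going from B3LYP-D3(BJ)/def2-SVP to PBE0-D3(BJ)/def2-SVP//B3LYP-D3(BJ)/def2-SVP, in electronic energy in the gas phase, raises the barrier, counted from the reactant at its lowest located minimum, by 2.1 kcal/mol.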